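The forecaster could see the two drawn molecules, the list of bonds that change, and the fact that the reacting atoms close a ring at the transition state. It could see no energy, no length and no bond order. Partner A is `[H]/N=C(/C)[CH2:8][CH3:5]`, which bears H8, H5, C5 and C8, and partner B is `[CH2:7]=[C:2]=O`, which bears C2 and C7.

What has to happen can be read off the drawings. In the ethyl group of partner A, C8 stands next to the imine carbon and carries H8, while the methyl carbon C5 carries H5. C8-H8 breaks and C5-H5 breaks. On partner B, C2-H8 forms at the carbonyl carbon and C7-H5 forms at the methylene end. C8-C5 rises to a double bond, and C7-C2 drops to a single bond. The products are `CC=O` and `[H]/N=C(/C)C=C`.

How high should the barrier be? The forecaster reasoned that a transfer of two hydrogens from saturated carbon to a plain alkene would be very costly. It thought that both molecules here would ease that cost. The forecaster argued that the neighbouring imine should weaken the bond from C8 to H8, and that the new double bond should profit from conjugation. It expected H8 to leave like a hydride toward an electrophilic C2, and it expected H5 to go like a proton to a nucleophilic C7. The forecaster concluded that this pairing of polarities should bring the barrier well down, while it thought that the six-centre reorganisation would still keep a good part of the cost.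

How long should the new bonds be at the saddle point? The forecaster judged that the move of H8 to C2 would be the more advanced event. It therefore expected C2-H8 to be the shorter of the two forming bonds and C7-H5 the longer.

Where on the path should the saddle point lie? The forecaster assumed that the reaction energy would be near zero or somewhat on the releasing side, and it pictured both new bonds about midway. It guessed a central transition state.

Now the geometry. The optimised saddle point has the six reacting atoms in a ring and shows a single imaginary frequency of 1616i cm-1. On the methylene side it has C7-H5 measuring 1.35 Å at the transition state. The forecast of 1.55 Å for C7-H5 came out 0.20 Å too long.

The carbonyl carbon comes next, where the structure has C2-H8 measuring 1.46 Å. As for this second length, the forecast of 1.42 Å for C2-H8 came out 0.04 Å too short, which counts as a hit. Side by side, C7-H5 at the transition state, 1.35 Å, is shorter than C2-H8, 1.46 Å. The guess that C2-H8 would be the shorter of the two did not hold. The two bonds that are being given up appear as C5-H5 measuring 1.44 Å at the transition state and C8-H8 measuring 1.30 Å.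

How far have the bonds come? A convention is needed here: bond orders are Wiberg bond orders in the IAO basis and charges are IAO charges, at B3LYP-D3(BJ)/def2-SVP. For the forming pair, C7-H5 stands at 56% of its change in bond order at the transition state, and C2-H8 stands at 40% of its change in bond order. For the breaking pair, C5-H5 stands at 56% of its change in bond order, and C8-H8 stands at 41% of its change in bond order. The guess that the move of H8 to C2 would be the more advanced event did not hold. Over the whole set, on average the four forming and breaking bonds stand at 49% of their change in bond order. The calculation also reports a synchronicity of 0.90 at the transition state, and along the path the bonds change in one stage. On the position of the saddle point, the blind forecast that the transition state would be central holds: this is a central transition state.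

What does reaching this shape cost? For the energies, what follows is electronic energy at ωB97M-V/def2-TZVP on geometries from B3LYP-D3(BJ)/def2-SVP in the gas phase wherever nothing else is named, with each barrier counted from the complex of the two partners. Split into its parts, the 51.0 kcal/mol of electronic energy to distort partner A, the 25.6 kcal/mol of electronic energy to distort partner B and the electronic interaction energy of -22.8 kcal/mol between them add up to the barrier of 53.8 kcal/mol in electronic energy above the separated molecules at B3LYP-D3(BJ)/def2-SVP in the gas phase. The two ends of the path are separated by a 7.5 kcal/mol reaction energy in electronic energy between the minima at the two ends of the path at ωB97M-V/def2-TZVP//B3LYP-D3(BJ)/def2-SVP in the gas phase. At this level and between these minima, the reaction energy came out higher than the forecaster's guess of near zero or somewhat on the releasing side.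

That leaves the height of the saddle point itself. The calculation finds a barrier in electronic energy above the complex of the two partners at ωB97M-V/def2-TZVP//B3LYP-D3(BJ)/def2-SVP in the gas phase that comes to 69.9 kcal/mol. The blind forecast of 38.0 kcal/mol for the barrier in electronic energy above the complex of the two partners at ωB97M-V/def2-TZVP//B3LYP-D3(BJ)/def2-SVP in the gas phase came out 31.9 kcal/mol too low.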